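How high is the barrier for this step? Before the answer, read the drawing with me.

`[RhH2+:5]<-1<-2(<-[CH2:1]=[CH:2]2[C@]2(C)[C@H](C[C@@H](C3=CC[C@H](O)C(OC3)(C)C)CC2)C(C)=C)(<-[OH]C)<-[P:6](c2ccccc2[P:3]1(C)C)(C)C>>[RhH+:5]<-1([C@H:2]([CH3:1])[C@]2(CC[C@@H](C[C@@H]2C(=C)C)C2=CC[C@@H](C(C)(OC2)C)O)C)(<-[P:6](c2ccccc2[P:3]1(C)C)(C)C)<-[OH]C`

The energies and structures are those of OrbMol v2, a neural network potential.

Arrows in the drawing mark atoms through which ligands lend electrons to the metal, and neighbouring carbons with arrows are held side-on as one unit. In the starting complex Rh5 carries bis(dimethylphosphino)benzene and methanol. The two phosphorus atoms, P3 and P6, each carry two methyl groups and sit on neighbouring carbons of a benzene ring, which closes a five-membered ring through Rh5. The metal also holds H5, a second hydrogen without a number, and the pair C1 and C2. C1 is the end carbon, and C2 is attached to a six-membered carbon ring bearing a methyl group, a propenyl group and an oxygen-containing seven-membered ring.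

What happens here is a hydride shift from a cationic rhodium dihydride to the end carbon of a bound alkene.

In the final drawing, C2 sits on Rh5 by an ordinary bond, the C2-C1 double bond has become single, and C1 carries the former H5. At the start the alkene is already lined up with the bond from Rh5 to H5. Does H5 simply leave the metal as it moves to C1? C1-H5 forms while Rh5-H5 and Rh5-C1 turn into an agostic contact. What remains between the metal and those two atoms at the finish? At the end H5 and C1 are held by Rh5 in an agostic contact that is not drawn.

Now follow the atoms through the three points. Rh5-H5 is 1.58 Å at the outset, 1.61 Å at the top and 1.82 Å at the finish. Rh5-C1 runs from 2.24 Å through 2.23 Å at the top to 2.30 Å. C2-C1 is 1.38 Å at the outset, 1.42 Å at the top and 1.50 Å at the finish. The angle C2-Rh5-H5 runs from about 100° through about 85° at the top to 70°. At the top Rh5-C2 is 2.17 Å, at the finish 2.07 Å. Turn next to the two phosphorus atoms. Rh5-P6 is 2.36 Å at the outset, 2.33 Å at the top and 2.23 Å at the finish. Rh5-P3 goes from 2.25 Å at the outset to 2.29 Å at the top and to 2.34 Å at the finish. What of the new bond? At the finish C1-H5 measures 1.19 Å. No length is given for C1-H5 at the transition state, where the method is less certain.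

With the shape in hand, we can return to your question.

OrbMol v2 aims to copy ωB97M-V/def2-TZVPD; a small network taught at this level on like steps corrected the electronic energies.

The complex carries a single positive charge overall, with no counterion.

Energies are gas-phase electronic energy, counted from the starting form.

The answer is a barrier of 2.6 kcal/mol.

The barrier rests on a single initial conformer.

Counted from the start, the final form is 3.5 kcal/mol lower, which leaves 6.1 kcal/mol for the reverse step. In one direction, forward or back, the barrier lies near the method's error. Zero-point energy is not part of the electronic energies, and a hydrogen moves in this step. One arrangement of the ligands was computed.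

The other steps of the cycle were not calculated.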